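Question: for the fragmentation `N[C:8]12C[CH:2]([CH:3]=[N:5]1)[CH2:1][CH2:6]2>>N[C:8]1=[N:5][CH:3]=[CH:2]C1.[CH2:1]=[CH2:6]`, describe how the bicyclic amine `NC12CCC(C=N1)C2` releases ethene, following the two breaking bonds along the reaction path and giving the position of the transition state and the height of the barrier.

Answer. Start with the groups around the reacting atoms. C8 is a bridgehead carbon with four different neighbours: the amino group, the ring nitrogen N5, an unlabelled methylene bridge, and the methylene carbon C6. The other bridgehead is C2, which carries one hydrogen and is joined to the same methylene bridge, to the methylene carbon C1, and to C3. C3 bears one hydrogen and is drawn with a double bond to N5, and N5 leads back to C8. C1 and C6 are joined to each other, so they make a two-carbon bridge between the bridgeheads.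

The products are `N[C:8]1=[N:5][CH:3]=[CH:2]C1` and `[CH2:1]=[CH2:6]`. Ethene consists of C1 and C6, so the two-carbon bridge leaves as a unit. For that, C2-C1 breaks and C8-C6 breaks. Within the departing bridge, C6-C1 rises to a double bond. In the five-membered ring that remains, C8-N5 rises to a double bond, C3-N5 drops to a single bond, and C2-C3 rises to a double bond. The amino group stays on C8, and the methylene bridge stays between C8 and C2.

Three questions are open. How do the two breaking bonds stand at successive points of the path? Where along the bond changes does the transition state lie? How high is the barrier?

Two conventions come before the numbers. For the energies, the level is B3LYP-D3(BJ)/def2-SVP in the gas phase and the energies are given in electronic energy, unless something else is named; a barrier is counted from the minimum at the reactant end of the path. For the bonds, by bond order is meant the Wiberg bond order in the IAO basis.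

Look at the two bonds that hold the ethene bridge to the bridgeheads, near the reactant end of the path. The calculation finds that 5% into the stretch of the path in which the bonds change, the electronic energy at B3LYP-D3(BJ)/def2-SVP in the gas phase stands at 10.7 kcal/mol above the minimum at the reactant end of the path; C2-C1 is 1.66 Å long (bond order 0.92), C8-C6 is 1.74 Å long (0.86).

How is the course of each of these two bonds placed on the path? According to the calculation, C2-C1 reaches half of its change at 47% of the stretch of the path in which the bonds change, and C8-C6 reaches half of its change at 41% of that stretch.

Is there any resting point between the two cleavages? As the calculation has it, the path runs in one stage.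

Next comes the location of the saddle point. In the calculation, the transition state lies at 50% of the stretch of the path in which the bonds change, and judged by how far the bond changes have come, the transition state is central.

The same two bonds are now to be inspected at that place, along with the energy there. The calculation finds that 50% into the stretch of the path in which the bonds change, the electronic energy at B3LYP-D3(BJ)/def2-SVP in the gas phase stands at 40.6 kcal/mol above the minimum at the reactant end of the path; C2-C1 is 2.13 Å long (bond order 0.43), C8-C6 is 2.21 Å long (0.35).

What remains is the barrier itself. On the path's own surface the calculation gives a barrier of 40.6 kcal/mol in electronic energy above the minimum at the reactant end of the path at B3LYP-D3(BJ)/def2-SVP in the gas phase. A single-point energy evaluation on the same geometries gives a barrier of 48.5 kcal/mol in electronic energy above the minimum at the reactant end of the path at ωB97M-V/def2-TZVP//B3LYP-D3(BJ)/def2-SVP in the gas phase.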